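`CC[S@@:3]([CH2:4][CH3:8])=[N:1]S(=O)(=O)c1cccnc1`

What is attached to the reacting atoms? S3 bears two ethyl groups and a double bond to N1. One of those ethyl groups supplies C4, bonded to S3, and next to it C8, which carries H8. N1 bears a sulfonyl group, and that group carries a pyridine ring. The step as drawn is `CC[S@@:3]([CH2:4][CH3:8])=[N:1]S(=O)(=O)c1cccnc1>>[CH2:8]=[CH2:4].CC[S:3][NH:1]S(=O)(=O)c1cccnc1`. As drawn, from left to right, this step is a syn elimination of a sulfilimine over five centres, the nitrogen taking the beta hydrogen, giving an alkene and a sulfenamide. What has to happen, then? H8-N1 forms, H8-C8 breaks and C4-S3 breaks, C8-C4 rises to a double bond, and S3-N1 drops to a single bond.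

What should these groups do to the barrier? The forecaster reasoned that the sulfonyl group would make N1 less basic and raise the barrier somewhat. It thought that N1 would still keep ample electron density, and it judged that the hydrogen transfer would pose no great difficulty. The pyridine ring was thought to add only a modest pull through the sulfonyl group. The forecaster argued that H8 would be an ordinary unactivated hydrogen, and it expected this to set the barrier.

And the energy of the products? The forecaster reasoned that the new nitrogen-hydrogen and carbon-carbon pi bonds should roughly balance the lost carbon-sulfur and carbon-hydrogen bonds. It expected the strong nitrogen-hydrogen bond to help, and it expected ethylene formation and the lost stabilisation of the sulfur-nitrogen double bond to cost energy. It concluded that the electronic reaction energy should lie on the uphill side.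

Before any figure can mean anything, which energy is being quoted, and from what zero? Energies are given in electronic energy at ωB97M-V/def2-TZVP//B3LYP-D3(BJ)/def2-SVP in the gas phase and a barrier is counted from the reactant at its lowest located minimum, unless something else is named. On that footing the calculation gives a 35.4 kcal/mol barrier above the reactant at its lowest located minimum, in electronic energy at ωB97M-V/def2-TZVP//B3LYP-D3(BJ)/def2-SVP in the gas phase. The blind forecast of 30.0 kcal/mol for the barrier in electronic energy above the reactant at its lowest located minimum at ωB97M-V/def2-TZVP//B3LYP-D3(BJ)/def2-SVP in the gas phase came out 5.4 kcal/mol too low.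

Is that the barrier, though? The same saddle point carries other numbers, each correct for its own kind of energy. With zero-point energy the calculation has a 31.7 kcal/mol barrier above the reactant at its lowest located minimum, in electronic energy with zero-point energy at ωB97M-V/def2-TZVP//B3LYP-D3(BJ)/def2-SVP in the gas phase. Enthalpy brings a 31.5 kcal/mol barrier above the reactant at its lowest located minimum, in enthalpy at ωB97M-V/def2-TZVP//B3LYP-D3(BJ)/def2-SVP in the gas phase. The harmonic treatment of free energy yields a 32.2 kcal/mol barrier above the reactant at its lowest located minimum, in free energy (harmonic, 1 atm) at ωB97M-V/def2-TZVP//B3LYP-D3(BJ)/def2-SVP in the gas phase. What happens when the low modes are handled differently? Treating them after Grimme yields a 32.0 kcal/mol barrier above the reactant at its lowest located minimum, in free energy (low modes after Grimme, 1 atm) at ωB97M-V/def2-TZVP//B3LYP-D3(BJ)/def2-SVP in the gas phase.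

One choice remains to be examined. The standard state of a free energy for dissolved species is the reference concentration at which each species is counted. At the molar standard state the two treatments give a 32.2 kcal/mol barrier above the reactant at its lowest located minimum, in free energy (harmonic, 1 M) at ωB97M-V/def2-TZVP//B3LYP-D3(BJ)/def2-SVP in the gas phase and a 32.0 kcal/mol barrier above the reactant at its lowest located minimum, in free energy (low modes after Grimme, 1 M) at ωB97M-V/def2-TZVP//B3LYP-D3(BJ)/def2-SVP in the gas phase.

Where does the step lead? The path ends with a 3.7 kcal/mol reaction energy between the minima at the two ends of the path, in electronic energy at ωB97M-V/def2-TZVP//B3LYP-D3(BJ)/def2-SVP in the gas phase. The same two ends show a -4.3 kcal/mol reaction energy between the minima at the two ends of the path, in electronic energy at B3LYP-D3(BJ)/def2-SVP in the gas phase. The separated products show an 8.0 kcal/mol reaction energy between the separate, relaxed molecules of the two sides, in electronic energy at ωB97M-V/def2-TZVP//B3LYP-D3(BJ)/def2-SVP in the gas phase. The blind forecast of 4.0 kcal/mol for the reaction energy in electronic energy between the separate, relaxed molecules of the two sides at ωB97M-V/def2-TZVP//B3LYP-D3(BJ)/def2-SVP in the gas phase came out 4.0 kcal/mol too low.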